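Student: How do I read this reaction from left to right: `CC(=O)[N-:1]/[N+:8](C)=[N:5]/C.C[Se][CH:6]=[CH2:2]>>C[Se][C@H:6]1[N:5](C)[N:8](C)[N:1](C(C)=O)[CH2:2]1`?

Tutor: Start with the bonds that have to be made. Two bonds form, N5-C6 and N1-C2, and each joins an end of one partner to an end of the other. No bond breaks as drawn. Two double bonds change instead: N5-N8 drops to a single bond, and C6-C2 drops to a single bond.

Now take the partners one at a time, as they are drawn. On the left stands a chain of three nitrogens, N1, N8 and N5. N1 carries the acetyl group and the negative charge, N8 carries a methyl group and the positive charge, and N5 carries a methyl group. The other partner has two carbons joined by a double bond: C6 bears the methylseleno group, and C2 is a methylene end.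

As drawn, from left to right, this step is a 1,3-dipolar cycloaddition of an azimine to an alkene.

Read the right side of the drawing next. The product holds a five-membered ring of three nitrogens and two carbons, and the formal charges of the left side are gone. Walking round that ring you meet N1, N8, N5, C6 and C2 in turn, and C2 closes back onto N1.

That is all the drawing tells you. The path between the two sides is still open, so we turn to the calculation. Energies are given in electronic energy at B3LYP-D3(BJ)/def2-SVP in the gas phase, unless something else is named, and a barrier is counted from the complex of the two partners. This step's numbers are for its endo transition state. By bond order is meant the Wiberg bond order in the IAO basis, by charge the IAO charge.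

With those conventions in place, fix your eye on N5-C6 and N1-C2. In the calculation, 50% into the stretch of the path in which the bonds change, the electronic energy at B3LYP-D3(BJ)/def2-SVP in the gas phase stands at 17.4 kcal/mol above the complex of the two partners; N5-C6 is 2.26 Å long (bond order 0.32), N1-C2 is 2.05 Å long (0.38).

Where does the transition state lie? The transition state comes at 53% of the stretch of the path in which the bonds change.

And how far have the bond changes come at that point? Judged by how far the bond changes have come, the transition state is early. In the calculation, along the path the bonds change in one stage.

How high is the transition state? The computed climb to it comes out as a barrier of 17.6 kcal/mol in electronic energy above the complex of the two partners at B3LYP-D3(BJ)/def2-SVP in the gas phase. Beside it stands a barrier of 22.6 kcal/mol in electronic energy above the complex of the two partners at ωB97M-V/def2-TZVP//B3LYP-D3(BJ)/def2-SVP in the gas phase.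

Now return to the atoms N5, C6, N1 and C2. 99% into the stretch of the path in which the bonds change, the electronic energy at B3LYP-D3(BJ)/def2-SVP in the gas phase stands at 20.7 kcal/mol below the complex of the two partners; N5-C6 is 1.55 Å long (bond order 0.98), N1-C2 is 1.51 Å long (0.95).

At 99% of that stretch the path is not yet at its end: the energy there lies 7.5 kcal/mol above the minimum at the product end of the path. The calculation gives a reaction energy in electronic energy between the minima at the two ends of the path at B3LYP-D3(BJ)/def2-SVP in the gas phase that comes to -28.2 kcal/mol.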